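`CC(C)(c1ccc(F)cc1)[C:9]#[CH:5].C[B:7](Cl)[Cl:4]`

Start with what sits on the reacting atoms, class. C5 is the end of the triple bond and carries a hydrogen. Its neighbour C9 carries a carbon with two methyl groups and a para-fluorophenyl ring. Now the boron partner: B7 carries a methyl group and two chlorines, and one of these chlorines is Cl4.

Here is the step as drawn: `CC(C)(c1ccc(F)cc1)[C:9]#[CH:5].C[B:7](Cl)[Cl:4]>>CC(C)(c1ccc(F)cc1)/[C:9](=[CH:5]/[B:7](C)Cl)[Cl:4]`.

The step drawn here, read from left to right, is a haloboration of an alkyne, boron and the halogen adding to one side over four centres.

What must change? Two bonds form, C5-B7 and C9-Cl4, and one breaks, B7-Cl4. The link C5-C9 is drawn triple on the left and double on the right. Boron keeps its methyl group and its other chlorine, and C5 keeps its hydrogen.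

So how high is the barrier of this step? Counted from where? And does the answer stay put when you change the method on the same structures? Let us take these questions one at a time.

For the energies, here the level is ωB97M-V/def2-TZVP//B3LYP-D3(BJ)/def2-SVP in the gas phase, energies are told in electronic energy and a barrier is measured from the separated molecules, save where something else is named.

What does the climb come to, then? The saddle point stands at an 11.8 kcal/mol barrier in electronic energy above the separated molecules at ωB97M-V/def2-TZVP//B3LYP-D3(BJ)/def2-SVP in the gas phase.

Now move your zero. The two partners can also start as a complex, and that minimum is a starting point of its own. The same saddle point then carries a 16.9 kcal/mol barrier in electronic energy above the complex of the two partners at ωB97M-V/def2-TZVP//B3LYP-D3(BJ)/def2-SVP in the gas phase.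

How far apart are the two zeros at the level of the geometries? Counted from the complex of the two partners the barrier in electronic energy at B3LYP-D3(BJ)/def2-SVP in the gas phase is 7.5 kcal/mol higher than counted from the separated molecules. One caution: in a basis of this size each partner borrows the other's basis functions once the two are close, which lowers the complex and the transition state by a few kcal/mol against the separated molecules (basis-set superposition).

Next, keep the structures and change the method. On the geometries optimised at B3LYP-D3(BJ)/def2-SVP, the saddle point's and those of the minima on both sides, the barrier in electronic energy above the separated molecules in the gas phase comes to 7.1 kcal/mol at B3LYP-D3(BJ)/def2-SVP, 6.2 kcal/mol at B3LYP-D3(BJ)/6-31G(d), 12.8 kcal/mol at M06-2X/6-311+G(d,p) and 11.8 kcal/mol at ωB97M-V/def2-TZVP.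

Take each against the level of the geometries. With the same functional and another basis set, from B3LYP-D3(BJ)/def2-SVP to B3LYP-D3(BJ)/6-31G(d)//B3LYP-D3(BJ)/def2-SVP the barrier, counted from the separated molecules, moves by 0.9 kcal/mol: the two values count as about the same; both barriers are in electronic energy in the gas phase.

With a different functional and basis set, from B3LYP-D3(BJ)/def2-SVP to M06-2X/6-311+G(d,p)//B3LYP-D3(BJ)/def2-SVP the barrier, counted from the separated molecules, rises by 5.7 kcal/mol; both barriers are in electronic energy in the gas phase.

And where does the step lead, class? The path has a reaction energy that comes to -14.1 kcal/mol in electronic energy between the minima at the two ends of the path at B3LYP-D3(BJ)/def2-SVP in the gas phase.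

The step also shows a reaction energy that comes to -12.3 kcal/mol in electronic energy between the minima at the two ends of the path at ωB97M-V/def2-TZVP//B3LYP-D3(BJ)/def2-SVP in the gas phase.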